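Bonds first, for this drawing: `C=[CH:8]/[N:2]=[C:13](/C)[CH:9](C)[OH:11]>>C[CH:9]=[O:11].C[C:13]#[N:2].C=[CH2:8]`. One bond forms here, C8-H11, and three break: O11-H11, C9-C13 and C8-N2. Two further bonds change order: C9-O11 rises to a double bond and C13-N2 rises to a triple bond.

Next drawing: `C[CH:5]1[O:1]N[C:4](=O)[CH:12]1C>>C/[CH:5]=[CH:12]\C.O=[C:4]1N[O:1]1`. One bond forms here too, C4-O1, and two break, C12-C4 and C5-O1. Then C5-C12 rises to a double bond.

Call the one with the hydroxyl group the first reaction and the one with the ring the second reaction, and go through the molecules in that order.

The starting molecule of the first reaction is an open chain. Read it from the vinyl end. A methylene carbon is double-bonded to C8, and C8 sits on the nitrogen N2. N2 is double-bonded to C13, which makes an imine unit. C13 carries a methyl group and is joined to C9. C9 carries a methyl group, a hydrogen and the hydroxyl oxygen O11, and H11 is the hydrogen on O11. Now walk along the atoms that change: H11 sits on O11, O11 on C9, C9 on C13, C13 on N2, N2 on C8. C8-H11 closes that loop, and at the transition state the reacting atoms form a ring of six atoms. So H11 travels from O11 across to C8. C8 keeps its methylene partner and ends up in ethene. C9 keeps its methyl group and its hydrogen and ends up in an aldehyde with O11. C13 keeps its methyl group and ends up in a nitrile with N2. New at the end: a carbonyl group on C9 and a carbon-nitrogen triple bond. The carbon-carbon double bond of the vinyl group stands on both sides of the arrow.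

The starting molecule of the second reaction is a ring of five atoms: C5, O1, an unlabelled nitrogen bearing a hydrogen, C4 and C12. C4 bears a carbonyl oxygen outside the ring. C5 and C12 each carry a methyl group and a hydrogen. Walk along the atoms that change here: O1 sits on C5, C5 on C12, C12 on C4, and C4-O1 closes the loop. At the transition state the reacting atoms form a ring of four atoms. C5 and C12 end up as the two carbons of a cis alkene, each still with its methyl group. The nitrogen stays joined to both O1 and C4, and those three atoms make up a new three-membered ring, with the carbonyl oxygen still on C4.

Now the two drawings next to each other. Each one loses a carbon-carbon single bond, and each ends with a new multiple bond. They part in plenty of ways. The first reaction starts as an open chain and the second as a ring. The first ends with no ring at all, the second with a small one. Oxygen stands next to nitrogen in the second drawing and nowhere in the first. In the first drawing the hydrogens sit on the methyl groups, the vinyl carbons, C9 and O11. In the second they sit on the methyl groups, C5, C12 and the ring nitrogen, and each stays on the atom it started on.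

Reading the two drawings side by side, one or more of the bonds that form or break in the first reaction end at a hydrogen atom, in the second reaction none does; both start from one molecule and end as more than one; the two are paired because their electronic barriers lie within 5.0 kcal/mol, their heavy atoms within three, they share no molecule and are not of one class.

Each barrier is counted from the minimum at the reactant end of the path; all stand at ωB97M-V/def2-TZVP on geometries from B3LYP-D3(BJ)/def2-SVP in the gas phase. A frequency calculation at B3LYP-D3(BJ)/def2-SVP gives the zero-point and thermal terms; the temperature is 298.15 K.

For the first reaction, in kcal/mol: 86.9 in electronic energy, 81.7 with zero-point energy, 82.2 as an enthalpy, 81.0 as a free energy (harmonic, 1 atm), 81.1 as a free energy (low modes after Grimme, 1 M).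

The barrier of the second reaction, kind by kind, in kcal/mol: 82.3 (electronic energy), 78.6 (with zero-point energy), 79.1 (enthalpy), 77.9 (free energy, harmonic, 1 atm), 78.0 (free energy, low modes after Grimme, 1 M).

From 1 atm to 1 M neither free-energy barrier moves: in each reaction one species becomes one saddle point. The low modes' treatment after Grimme moves the first reaction's barrier by about +0.1 and the second's by about +0.2 kcal/mol in the last step, apart from the standard state.

In electronic energy the first reaction's barrier is the higher by 4.6 kcal/mol, in free energy (low modes after Grimme, 1 M) by 3.1 kcal/mol: the gap has shrunk by 1.5 kcal/mol. Step by step, the first reaction's barrier less the second's changes by -1.5 with zero-point energy, by 0.0 on the way to enthalpy, by 0.0 on the way to free energy and by 0.0 kcal/mol in the last step; a plus raises the first reaction's barrier against the second's. Of the four steps zero-point energy moves the gap most; among pairs of this kind (a hydrogen at the changing bonds in one reaction alone; both from one molecule to more than one) chosen as this one is, computed alike, in which one step leads at all, it is that step in 81 of every 100. Adding zero-point energy moves the first reaction's barrier by -5.2 and the second reaction's by -3.7 kcal/mol: the first reaction's step is the lower.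

O11-H11 breaks in the hydroxyl group that C9 carries, at the opposite end of the chain from the vinyl group on N2.

The drawings show eleven bonds to hydrogen at the start of the first reaction and nine at the start of the second. The first reaction has eleven modes above 2,500 cm-1 in the reactant and ten at the saddle point; the second has nine and nine; in both the first count equals the number of bonds to hydrogen atoms; in the first reaction one bond to hydrogen breaks, O11-H11, and one such mode is missing at the saddle point; in the second reaction none breaks and none is missing. Of the two zero-point steps the modes above 2,500 cm-1 give -5.3 in the first reaction and 0.0 kcal/mol in the second, the lower in the first reaction; all other modes together give +0.1 in the first and -3.7 kcal/mol in the second. As in 82 of 100 pairs of this kind, the reaction with a hydrogen among the atoms whose bonds form or break has the lower zero-point step; this share is counted over all pairs of the kind, and asks only which zero-point step is the lower. The modes above 2,500 cm-1 are the stretches of the bonds to hydrogen; in the first reaction the hydrogen whose bond breaks has no such stretch at the saddle point, and that stretch's zero-point energy comes off the barrier; of the gap of 5.3 kcal/mol that the modes above 2,500 cm-1 put between the two zero-point steps, all other modes together close 3.8 kcal/mol again.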